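Which bonds have to be made and which have to be broken, by their atom labels, in `CC(=O)[C:5]#[N+:9][S-:6].c1coc([C:1]#[N:4])n1>>CC(=O)[c:5]1[n:9][s:6][c:1](-c2ncco2)[n:4]1`?

As drawn, from left to right, this step is a 1,3-dipolar cycloaddition of a nitrile sulfide to a nitrile. Two bonds form, C5-N4 and S6-C1, and no two bonded atoms come apart. C5-N9 and N4-C1 are triple bonds on the left; in the product, drawn with alternating bonds, each is a double bond.

Now the molecules. The one on the left, `CC(=O)[C:5]#[N+:9][S-:6]`, is an open chain: a methyl group on a carbonyl carbon, that carbonyl carbon on C5, C5 joined to N9, and N9 joined to the terminal S6. N9 carries a formal positive charge and S6 a formal negative one. Its partner, `[N:4]#[C:1]c1ncco1`, is an oxazole with a cyano group, made up of C1 and the terminal N4, on the ring carbon that stands between the ring oxygen and the ring nitrogen. The product, `CC(=O)[c:5]1[n:9][s:6][c:1](-c2ncco2)[n:4]1`, carries no formal charge and contains a five-membered thiadiazole ring, running C5, N9, S6, C1, N4 and back to C5. C5 bears the acetyl group, and C1 bears the oxazole ring.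

Reaction energies are differences between the separate, relaxed molecules of the two sides; both levels are run on one set of geometries, from B3LYP-D3(BJ)/def2-SVP; the energies are electronic, in the gas phase. For this step the calculation gives a reaction energy of -51.8 kcal/mol at B3LYP/def2-SVP and of -58.2 kcal/mol at B3LYP-D3(BJ)/def2-SVP; that is a shift of -6.4 kcal/mol. Among the 61 steps counted for this class, the median shift is -7.0 kcal/mol, with eight of ten between -7.8 kcal/mol and -5.9 kcal/mol; this step, one of those counted, lies inside that span. For a further step of this class, take 7.0 kcal/mol off its reaction energy at B3LYP/def2-SVP to estimate the one at B3LYP-D3(BJ)/def2-SVP, with a margin of 1.1 kcal/mol, that span's farthest reach from its median; the margin is on the shift between the two levels alone, not on how accurate either level is. For this step the rule yields -51.8 kcal/mol less 7.0 kcal/mol, that is -58.8 kcal/mol; at B3LYP-D3(BJ)/def2-SVP the calculation gives -58.2 kcal/mol, a gap of 0.6 kcal/mol, inside the margin.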